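The question is how high the barrier of the step `C[Si](C)(C)[C@@H:5]1[C:4](=O)[CH:9]=[C:8]1c1ccccn1>>C[Si](C)(C)/[CH:5]=[C:8](\c1ccccn1)[CH:9]=[C:4]=O` is, and what that number means as the kind of energy changes. C4 is the carbonyl carbon of a four-membered ring, and it is bonded to C5 and C9. C5 carries the trimethylsilyl group and one hydrogen. The pyridyl group sits on C8, which stands next to C5 and is joined to C9 by the ring double bond. C9 carries one hydrogen. In the product the ring is gone: C4-C5 breaks, C4-C9 rises to a double bond, C8-C5 rises to a double bond, and C9-C8 drops to a single bond.

As drawn, from left to right, this step is an electrocyclic ring opening of a cyclobutenone to a vinylketene.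

The forecaster reasoned that the silyl group on C5 would rotate outward as the ring opened. It reasoned that this rotation would stabilise the transition state. It expected the barrier to be brought down by that rotation. The forecaster expected the product to lie below the reactant in electronic energy, since opening the ring and extending the conjugation of the pyridyl group should outweigh the cost of turning a ketone into a ketene; it was mistaken in taking that conjugation to be extended, as the pyridyl group is conjugated with the whole enone in the reactant but only cross-conjugated with the ketene in the product.

The level is ωB97M-V/def2-TZVP//B3LYP-D3(BJ)/def2-SVP in the gas phase and the energies are given in electronic energy, unless something else is named; a barrier is counted from the reactant at its lowest located minimum. The calculation arrives at a barrier in electronic energy above the reactant at its lowest located minimum at ωB97M-V/def2-TZVP//B3LYP-D3(BJ)/def2-SVP in the gas phase that comes to 28.0 kcal/mol. The blind forecast of 27.0 kcal/mol for the barrier in electronic energy above the reactant at its lowest located minimum at ωB97M-V/def2-TZVP//B3LYP-D3(BJ)/def2-SVP in the gas phase came out 1.0 kcal/mol too low, which counts as a hit.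

This is one saddle point, and its height can be quoted in several kinds of energy. Zero-point energy comes first, with a barrier in electronic energy with zero-point energy above the reactant at its lowest located minimum at ωB97M-V/def2-TZVP//B3LYP-D3(BJ)/def2-SVP in the gas phase that comes to 26.5 kcal/mol. Enthalpy brings a barrier in enthalpy above the reactant at its lowest located minimum at ωB97M-V/def2-TZVP//B3LYP-D3(BJ)/def2-SVP in the gas phase that comes to 26.5 kcal/mol.

The free energy of activation is the Gibbs energy of the saddle point minus that of the reactant, each with its thermal and entropic terms counted at a stated temperature and standard state. The harmonic treatment yields a barrier in free energy (harmonic, 1 atm) above the reactant at its lowest located minimum at ωB97M-V/def2-TZVP//B3LYP-D3(BJ)/def2-SVP in the gas phase that comes to 26.7 kcal/mol. The treatment of the low modes comes next, and it brings a barrier in free energy (low modes after Grimme, 1 atm) above the reactant at its lowest located minimum at ωB97M-V/def2-TZVP//B3LYP-D3(BJ)/def2-SVP in the gas phase that comes to 26.6 kcal/mol. The standard state is the final item: the harmonic treatment gives a barrier in free energy (harmonic, 1 M) above the reactant at its lowest located minimum at ωB97M-V/def2-TZVP//B3LYP-D3(BJ)/def2-SVP in the gas phase that comes to 26.7 kcal/mol, and the low-mode treatment gives a barrier in free energy (low modes after Grimme, 1 M) above the reactant at its lowest located minimum at ωB97M-V/def2-TZVP//B3LYP-D3(BJ)/def2-SVP in the gas phase that comes to 26.6 kcal/mol.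

The step ends with a reaction energy in electronic energy between the minima at the two ends of the path at ωB97M-V/def2-TZVP//B3LYP-D3(BJ)/def2-SVP in the gas phase that comes to 2.7 kcal/mol. The path also shows a reaction energy in electronic energy between the minima at the two ends of the path at B3LYP-D3(BJ)/def2-SVP in the gas phase that comes to 1.4 kcal/mol. The two molecules show a reaction energy in electronic energy between the separate, relaxed molecules of the two sides at ωB97M-V/def2-TZVP//B3LYP-D3(BJ)/def2-SVP in the gas phase that comes to 2.1 kcal/mol. The blind forecast of -3.0 kcal/mol for the reaction energy in electronic energy between the separate, relaxed molecules of the two sides at ωB97M-V/def2-TZVP//B3LYP-D3(BJ)/def2-SVP in the gas phase came out 5.1 kcal/mol too low.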